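The question is how high the barrier of the step below stands, how long its two forming bonds are at the transition state, and where that transition state lies on the path. The forecaster could see the structures, the bonds that change, the level and the medium; it could see no number of the calculation. The drawn reaction is `N#CC[N:4]=[N+:1]=[N-:5].C[C:6]#[C:3]c1ccc(Cl)cc1>>C[c:6]1[n:4](CC#N)[n:1][n:5][c:3]1-c1ccc(Cl)cc1`. As drawn, from left to right, this step is a 1,3-dipolar cycloaddition of an azide to an alkyne. Partner A is `N#CC[N:4]=[N+:1]=[N-:5]`, which bears N1, N4 and N5, and partner B is `C[C:6]#[C:3]c1ccc(Cl)cc1`, which bears C3 and C6.

Read off the drawing, N4 carries the cyanomethyl group, N5 is the terminal nitrogen and N1 is the central one. C3 carries the chlorine-bearing aryl ring and C6 carries the methyl group. Two bonds form, N4-C6 and N5-C3. The drawn product holds a five-membered ring of three nitrogens and two carbons.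

The forecaster reasoned that the cyanomethyl group would pull electron density out of the azide and make N5 the more electrophilic end. An internal alkyne with an aryl ring that would have to turn as C3 bends should have a barrier above that of a terminal alkyne, and the forecaster reasoned that no metal would be there to ease it. The forecaster reasoned that N5-C3 should be the more advanced bond because N5 would be the more reactive end of the dipole and C3 the better stabilised carbon. It expected N4-C6 to be the longer of the two. The forecaster pictured a central transition state, midway between reactants and product.

In the calculation the path has a single stage, and its saddle point has a single imaginary frequency of 382i cm-1. On the climb to that saddle point, unless something else is named, barriers are counted from the complex of the two partners and given in electronic energy, in the gas phase, at B3LYP-D3(BJ)/def2-TZVP//B3LYP-D3(BJ)/def2-SVP. Keeping the structures of the saddle point and of the minima on both sides as B3LYP-D3(BJ)/def2-SVP gave them, the barrier in electronic energy above the complex of the two partners in the gas phase is 22.1 kcal/mol at B3LYP-D3(BJ)/def2-SVP, 20.8 kcal/mol at B3LYP-D3(BJ)/6-31G(d), 25.1 kcal/mol at M06-2X/6-31G(d), 25.7 kcal/mol at ωB97X-D/def2-SVP and 23.7 kcal/mol at B3LYP-D3(BJ)/def2-TZVP. The blind forecast of 27.0 kcal/mol for the barrier in electronic energy above the complex of the two partners at B3LYP-D3(BJ)/def2-TZVP//B3LYP-D3(BJ)/def2-SVP in the gas phase proved 3.3 kcal/mol too high. Over the whole path the calculation has a reaction energy of -59.3 kcal/mol at B3LYP-D3(BJ)/def2-TZVP//B3LYP-D3(BJ)/def2-SVP in the gas phase, in electronic energy, between the minima at the two ends of the path.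

The lengths of the forming bonds are the next point. The optimised structure shows N4-C6 at 2.23 Å at the transition state. The forecast of 2.30 Å for N4-C6 proved 0.07 Å too long, which counts as a hit. Next comes N5-C3 at 2.21 Å. The forecast of 2.15 Å for N5-C3 proved 0.06 Å too short, which counts as a hit. For comparison, the path closes with N4-C6 at 1.37 Å at the product end of the path and N5-C3 at 1.37 Å.

The frontier orbitals of the two partners belong to the picture as well. Partner A brings the HOMO of partner A at -7.9 eV at B3LYP-D3(BJ)/def2-SVP and the LUMO of partner A at -1.6 eV at B3LYP-D3(BJ)/def2-SVP. Partner B brings the HOMO of partner B at -6.2 eV at B3LYP-D3(BJ)/def2-SVP and the LUMO of partner B at -1.1 eV at B3LYP-D3(BJ)/def2-SVP. Between the two, the gap from the HOMO of partner A to the LUMO of partner B at B3LYP-D3(BJ)/def2-SVP, 6.8 eV, is larger than the gap from the HOMO of partner B to the LUMO of partner A at B3LYP-D3(BJ)/def2-SVP, 4.7 eV.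

The position of the transition state on the path is the remaining question, and here bond orders are Wiberg bond orders in the IAO basis and charges are IAO charges, at B3LYP-D3(BJ)/def2-SVP. Among the forming bonds the saddle point has N4-C6 with a bond order of 0.25 at the transition state and N5-C3 with a bond order of 0.28. Among the bonds that were there from the start, it has N1-N5 with a bond order of 2.15 and C6-C3 with a bond order of 2.42. Charge has moved between the partners as well: partner A has taken up 0.05 e of charge at the transition state, and partner B has given up 0.05 e of charge at the transition state. On the scale of bond order, N4-C6 has made 20% of its change in bond order at the transition state, and N5-C3 has made 22% of its change in bond order. N5-C3 and N4-C6 are about equally far along at the transition state, with a synchronicity of 0.97 at the transition state. On average the two forming bonds stand at 21% of their change in bond order at the transition state. The blind forecast that the transition state would be central does not hold: this is an early transition state.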